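Look first at the groups around the reacting atoms in `[C@@H]1([C@@H](c2c(OC1(C)C)ccc(C#N)c2)n1cc(N(C(=O)C)C[CH:4]=[CH2:9])[c:6]cc1=O)O>>O[C@@H]1C(C)(C)Oc2c(cc(cc2)C#N)[C@H]1n1c(c[c:6]2c(c1)N(C[C@@H:4]2[CH2:9])C(=O)C)=O`. C6 is a ring carbon with no hydrogen on it, and it carries the unpaired electron. Its neighbour in the ring bears a nitrogen, and that nitrogen holds an acetyl group and an allyl group. C4 is the inner alkene carbon of the allyl group, and C9 is its terminal methylene end. The new bond is C4-C6, and C9-C4 turns into a single bond. In the product, C9 is a methylene carbon with the unpaired electron, outside the new ring.

What happens here is a closure of a five-membered ring by an aryl radical on an allyl group.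

The forecaster reasoned that the radical at C6 would be highly reactive. It reasoned that a strong carbon-carbon bond replacing a pi bond should release much energy. The forecaster expected an early transition state with the forming bond at a long distance. The tether should hold the alkene near C6, but the forecaster judged that twisting into place would add some cost to the barrier.

Now the new bond. The geometry gives C4-C6 measuring 2.39 Å at the saddle point. The guess of 2.32 Å for C4-C6 ended up 0.07 Å too short. The alkene carbons show a C9-C4 length of 1.32 Å in the path's first minimum and C9-C4 measuring 1.34 Å at the transition state. Closure of the ring gives C4-C6 measuring 1.51 Å at the path's product end, alongside C9-C4 measuring 1.48 Å at the product end of the path.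

Now the height of the step. The scale is gas-phase electronic energy, from the starting minimum. Energies and geometries were produced by OrbMol v2, a neural network potential. The climb comes out as a barrier that comes to 1.4 kcal/mol. The blind forecast of 6.5 kcal/mol for the barrier proved 5.1 kcal/mol too high. The whole step comes with a -35.9 kcal/mol reaction energy from one end of the path to the other. One starting conformer lies behind the barrier. The potential approximates ωB97M-V with def2-TZVPD.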